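What does the transition state between the substrate and the allyl bromide look like, and how high is its barrier?

The step as drawn is `[C@@H]1(C)C[N:4](CC(N2[C@H](CC(c3c(=O)oc4ccccc4c3)=N2)c2ccccc2)=O)CCC1.C(=C)[CH2:5][Br:6]>>C=C[CH2:5][N@+:4]1(CC(=O)N2N=C(c3cc4ccccc4oc3=O)C[C@@H]2c2ccccc2)CCC[C@H](C)C1.[Br-:6]`. The drawing shows an SN2 attack on an alkyl halide by a tertiary amine.

The substrate holds a saturated six-membered ring with one nitrogen and a methyl group on a ring carbon. That nitrogen is N4. It carries three carbons, two in the ring and a methylene group outside it, and this methylene group is joined to a carbonyl carbon. The rest of the substrate, a five-membered ring with two adjacent nitrogens, a phenyl group and a fused bicyclic lactone, is drawn unchanged on both sides. In the allyl bromide, C5 carries the bromine, two hydrogens and a vinyl group. Comparing the two sides, one bond forms, N4-C5, and one breaks, C5-Br6. In the product N4 bears four carbons and a formal positive charge, and Br6 is a bromide ion with a formal negative charge.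

Two questions are open at the saddle point: how far is C5 from N4 and from Br6, and do these three atoms lie in a line? The allyl bromide has C5-Br6 at 1.97 Å at the start of the path. Next comes N4-C5 at 1.97 Å and C5-Br6 at 2.60 Å at the transition state. The same structure has an angle N4-C5-Br6 of 160° in the transition structure. The product side has an N4-C5 length of 1.52 Å at the product end of the path.

How much of each bond is present at the saddle point? In what follows, GFN2-xTB gave the Wiberg bond orders and the charges. The two bonds at C5 stand at an N4-C5 bond order of 0.40 at the saddle point and a C5-Br6 bond order of 0.39.

Which partner gives electrons? The substrate has given up charge at the saddle point, and the allyl bromide has taken up charge at the transition state.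

What is the barrier? The origin of energies and coordinates is OrbMol v2, a neural network potential. Here, the zero is the complex of the two partners, with gas-phase electronic energy, unless noted. The computation finds a 28.5 kcal/mol barrier for this step. The path began from a single starting conformer. The potential was trained to match ωB97M-V with def2-TZVPD.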